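`Br[c:8]1[cH:9][cH:1]o[cH:6]1.NC(=O)[CH:7]=[CH2:5]>>NC(=O)[C@H:7]1[C@@H:6]2O[C@@H:1]([CH:9]=[C:8]2Br)[CH2:5]1`

`Br[c:8]1[cH:9][cH:1]o[cH:6]1.O=C[CH:7]=[CH2:5]>>O=C[C@H:7]1[C@@H:6]2O[C@@H:1]([CH:9]=[C:8]2Br)[CH2:5]1`

As drawn, from left to right, either reaction is a Diels-Alder reaction.

The single change between the two structures is the group on C7: a carbamoyl group in the carbamoyl member, a formyl group in the formyl member. That group is bonded directly to a reacting atom, as C7 is one end of the new bond C6-C7. The diene is the same furan in both reactions, with bromine on C8 and with the ring oxygen joined to C1 and C6, the two termini of the diene. The dienophile is acrylamide in the carbamoyl member and acrolein in the formyl member; its carbon-carbon double bond runs from the methylene end C5 to C7. In both reactions two bonds form, C1-C5 and C6-C7, and no pair of bonded atoms comes apart. C5-C7 drops to a single bond, C1-C9 and C8-C6 each drop to a single bond, and C9-C8 rises to a double bond. Each product is an oxygen-bridged bicycle: a six-membered carbon ring of C1, C9, C8, C6, C7 and C5, spanned between C1 and C6 by the furan oxygen.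

The two barriers have one kind of zero: the separated molecules; no lower barrier is named where the two lie within 1.0 kcal/mol; one set of geometries, from the gas phase, serves both media; all barriers here are electronic energies from one level, B3LYP-D3(BJ)/def2-SVP.

The carbamoyl member's barrier stands at 13.8 kcal/mol and the formyl member's at 12.6 kcal/mol in the gas phase; the gap is 1.2 kcal/mol, and the lower barrier is the formyl member's.

The barriers in a conductor-like polarizable continuum model of toluene are 14.3 kcal/mol for the carbamoyl member and 12.4 kcal/mol for the formyl member, a gap of 1.9 kcal/mol with the formyl member as the lower.

From the gas phase to the conductor-like model of toluene the carbamoyl member's barrier moves by +0.5 kcal/mol and the formyl member's by -0.2 kcal/mol; taken as the formyl member's barrier less the carbamoyl member's, the gap is -1.2 kcal/mol in the gas phase and -1.9 kcal/mol in the conductor-like model of toluene, a move of 0.7 kcal/mol.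

Taking the counted pairs of the class together, 3,493 pairs of 3,736 reactions, a barrier's move has a median size of 0.4 kcal/mol, a gap's move one of 0.2 kcal/mol, and eight of ten gaps move by no more than 0.5 kcal/mol; the order that is called in the gas phase, in 2,041 pairs, stands in the conductor-like model of toluene in 1,891, is turned round in none and is too close to call in 150; the count holds this pair too.

For a further pair of this class, the gap in the gas phase carries over to the conductor-like model of toluene as it is, within 0.5 kcal/mol in eight cases of ten; a barrier by itself moves by 0.4 kcal/mol in the median, at least twice as far as a gap (0.2 kcal/mol); the 0.5 kcal/mol comes from the spread of the gaps' moves and holds nothing of the error of the continuum model.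

Here the gap moves by 0.7 kcal/mol and so lies beyond the 0.5 kcal/mol that eight of ten keep; and the order stands: the lower barrier is the formyl member's in the gas phase and in the conductor-like model of toluene.

How often such an estimate holds was counted on some computed cases of the class; for further cases it may hold less often.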